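Look with me at the groups around the reacting atoms in this drawing: `CC(C)[C:1]#[N+:5][O-:7].N#C[C:6]#[C:9]C#N>>CC(C)[c:1]1[n:5][o:7][c:9](C#N)[c:6]1C#N`. As drawn, from left to right, this step is a 1,3-dipolar cycloaddition of a nitrile oxide to an alkyne. What do you have on the left? One molecule is a short chain of three atoms, C1, N5 and O7: C1 is triple-bonded to N5, N5 carries a formal positive charge, O7 carries a formal negative charge, and an isopropyl group sits on C1. The other molecule is dicyanoacetylene, a triple bond C6-C9 with a cyano group on each of its two carbons, so you cannot tell its two ends apart as drawn. What do you have on the right? One molecule, an isoxazole: a ring of five atoms, running C1, N5, O7, C9, C6 and back to C1, with no formal charge anywhere. Which bonds are new? There are two: C1-C6 forms, joining the chain's carbon to one alkyne carbon, and O7-C9 forms, joining the oxygen to the other. And which are gone? No pair of atoms bonded on the left stands apart on the right. What is gone is the two triple bonds: C1-N5 and C6-C9 are both ring bonds on the right, and neither is drawn triple there. Both levels are run on one set of geometries, from B3LYP-D3(BJ)/def2-SVP; by reaction energy is meant the difference between the separate, relaxed molecules of the two sides; all energies are electronic energies in the gas phase. This step's reaction energy is -78.1 kcal/mol at M06-2X/def2-TZVP and -84.2 kcal/mol at ωB97M-V/def2-TZVP; that is a shift of -6.1 kcal/mol. For this class (373 counted steps), the shift has a median of -4.8 kcal/mol, eight of ten from -5.6 kcal/mol to -4.0 kcal/mol; this step, one of those counted, lies under that span. Given a further step of the class, take 4.8 kcal/mol off the value at M06-2X/def2-TZVP, and the result estimates that step's reaction energy at ωB97M-V/def2-TZVP, usually to within 0.8 kcal/mol, that span's farthest reach from its median; what the margin covers is the shift's spread among the counted steps, not the error of either level. On this step: -78.1 kcal/mol less 4.8 kcal/mol gives -82.9 kcal/mol, where ωB97M-V/def2-TZVP gives -84.2 kcal/mol, a gap of 1.3 kcal/mol, outside the margin; the rule aside, 6.1 kcal/mol separates the value at M06-2X/def2-TZVP from the value at ωB97M-V/def2-TZVP.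

How often such an estimate holds was counted on some computed cases of the class; for further cases it may hold less often.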